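`COc1ccccc1C[S@@H+:1][SiH2-:3]`

A student asks: how high is the barrier of this step, and how far does the number differ from one level to another?

Let us start with the structures. S1 carries H1, a methylene group and Si3. That methylene group links S1 to a benzene ring, and the ring carbon next to it bears a methoxy group. S1 has a positive formal charge. Si3 has a negative formal charge and carries two hydrogens of its own. The reaction as drawn is `COc1ccccc1C[S@@H+:1][SiH2-:3]>>COc1ccccc1C[S:1][SiH3:3]`.

As drawn, from left to right, this step is a shift of a hydrogen from sulfur to silicon in the Lewis adduct of a silylene with a single thiol molecule, the second half of the insertion into the S-H bond, computed in the gas phase.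

Two bonds are marked in the drawing: Si3-H1 forms and S1-H1 breaks. On the right, both formal charges are gone. The saddle point and the minima on both sides were optimised at B3LYP-D3(BJ)/def2-SVP, and every other level in this answer is a single point on those geometries. Two questions are open. How high is the saddle point at the geometry's own level? And what does each of the other levels give on those structures?

The level is B3LYP-D3(BJ)/def2-SVP in the gas phase, the energies are given in electronic energy and a barrier is counted from the reactant at its lowest located minimum, unless something else is named. For the first question, the calculation gives a barrier of 17.0 kcal/mol above the reactant at its lowest located minimum, in electronic energy at B3LYP-D3(BJ)/def2-SVP in the gas phase. Between the two ends of the step lies a reaction energy of -42.8 kcal/mol between the reactant and the product, each at its lowest located minimum, in electronic energy at B3LYP-D3(BJ)/def2-SVP in the gas phase.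

Now for the second question. The nearest neighbour keeps the method and the basis set and leaves the dispersion term out. Its barrier entry is a barrier of 18.3 kcal/mol above the reactant at its lowest located minimum, in electronic energy at B3LYP/def2-SVP//B3LYP-D3(BJ)/def2-SVP in the gas phase. Its entry for the whole step is a reaction energy of -41.6 kcal/mol between the reactant and the product, each at its lowest located minimum, in electronic energy at B3LYP/def2-SVP//B3LYP-D3(BJ)/def2-SVP in the gas phase. At B3LYP-D3(BJ)/def2-SVP, in electronic energy, the D3(BJ) dispersion term lowers the barrier, counted from the reactant at its lowest located minimum, by 1.3 kcal/mol.

Next we keep that method and change the basis set. Here we find a barrier of 20.6 kcal/mol above the reactant at its lowest located minimum, in electronic energy at B3LYP/6-31G(d)//B3LYP-D3(BJ)/def2-SVP in the gas phase. The whole step comes to a reaction energy of -42.8 kcal/mol between the reactant and the product, each at its lowest located minimum, in electronic energy at B3LYP/6-31G(d)//B3LYP-D3(BJ)/def2-SVP in the gas phase. Against the geometry's own level, from B3LYP-D3(BJ)/def2-SVP to B3LYP/6-31G(d)//B3LYP-D3(BJ)/def2-SVP the barrier, counted from the reactant at its lowest located minimum, rises by 3.6 kcal/mol; both barriers are in electronic energy in the gas phase.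

What comes from another method on that basis set? The calculation returns a barrier of 20.8 kcal/mol above the reactant at its lowest located minimum, in electronic energy at M06-2X/6-31G(d)//B3LYP-D3(BJ)/def2-SVP in the gas phase. For the whole step we have a reaction energy of -45.8 kcal/mol between the reactant and the product, each at its lowest located minimum, in electronic energy at M06-2X/6-31G(d)//B3LYP-D3(BJ)/def2-SVP in the gas phase. Set beside the geometry's own level, from B3LYP-D3(BJ)/def2-SVP to M06-2X/6-31G(d)//B3LYP-D3(BJ)/def2-SVP the barrier, counted from the reactant at its lowest located minimum, rises by 3.8 kcal/mol; both barriers are in electronic energy in the gas phase.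

Back on the basis set we began with, and with a dispersion term again, one further method remains. It yields a barrier of 16.9 kcal/mol above the reactant at its lowest located minimum, in electronic energy at PBE0-D3(BJ)/def2-SVP//B3LYP-D3(BJ)/def2-SVP in the gas phase. Its entry for the whole step is a reaction energy of -43.4 kcal/mol between the reactant and the product, each at its lowest located minimum, in electronic energy at PBE0-D3(BJ)/def2-SVP//B3LYP-D3(BJ)/def2-SVP in the gas phase. In the comparison, from B3LYP-D3(BJ)/def2-SVP to PBE0-D3(BJ)/def2-SVP//B3LYP-D3(BJ)/def2-SVP the barrier, counted from the reactant at its lowest located minimum, moves by 0.1 kcal/mol: the two values count as about the same; both barriers are in electronic energy in the gas phase.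

The final level brings a basis set of its own. Its barrier entry is a barrier of 19.2 kcal/mol above the reactant at its lowest located minimum, in electronic energy at ωB97X-D/6-311+G(d,p)//B3LYP-D3(BJ)/def2-SVP in the gas phase. The step as a whole stands at a reaction energy of -45.2 kcal/mol between the reactant and the product, each at its lowest located minimum, in electronic energy at ωB97X-D/6-311+G(d,p)//B3LYP-D3(BJ)/def2-SVP in the gas phase. Once more against the geometry's own level, from B3LYP-D3(BJ)/def2-SVP to ωB97X-D/6-311+G(d,p)//B3LYP-D3(BJ)/def2-SVP the barrier, counted from the reactant at its lowest located minimum, rises by 2.2 kcal/mol; both barriers are in electronic energy in the gas phase.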